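Start with the drawing, and look at what sits on the reacting atoms: `Cn1cc[n:2]c1.C[CH:1](C)[Br:3]>>Cn1cc[n+:2]([CH:1](C)C)c1.[Br-:3]`. N2 belongs to a five-membered ring and carries no substituent as drawn. The second ring nitrogen bears the methyl group, and a single ring carbon lies between it and N2. C1 is a carbon with two methyl groups, one hydrogen and Br3 on it. What must change? N2-C1 forms and C1-Br3 breaks, so the ring ends up with a formal positive charge on N2, and Br3 ends up as bromide.

As drawn, from left to right, this step is a Menshutkin-type alkylation of an azine or azole at nitrogen by an alkyl halide.

What might you forecast from these structures alone? The forecaster expected one transition state and a single concerted stage, with no intermediate. The forecaster reasoned that bromide would depart readily from a secondary carbon. It concluded that C1-Br3 would change before N2-C1. The forecaster thought the two methyl groups on C1 would stabilise a partial positive charge there. The forecaster argued that this partial cation character would place the transition state late. It judged the barrier typical for a moderately nucleophilic azole and a secondary bromide.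

Now let us walk along the path with the calculation, starting from the reactant end. What follows is electronic energy at B3LYP-D3(BJ)/ma-def2-SVP (with p functions on hydrogen) in a conductor-like polarizable continuum model of acetonitrile, with each barrier counted from the complex of the two partners, wherever nothing else is named; the geometries were optimised in that medium too. The bond orders are of Wiberg's kind, in the IAO basis and the charges are IAO charges.

Keep your eye on N2, C1 and Br3. The point at 26% of the stretch of the path in which the bonds change has an electronic energy at B3LYP-D3(BJ)/ma-def2-SVP (with p functions on hydrogen) in a conductor-like polarizable continuum model of acetonitrile of 14.7 kcal/mol above the complex of the two partners, with 2.57 Å for N2-C1 (bond order 0.08), 2.44 Å for C1-Br3 (0.60).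

Where does the transition state lie? The transition state lies at 42% of the stretch of the path in which the bonds change. As for its place, the blind forecast that the transition state would be late does not hold: judged by how far the bond changes have come at the transition state, 39% on average (under 40% early, over 60% late), the transition state is early; the per cent of the stretch says where it lies on the way, which is another measure.

How high is that saddle point? The calculation gives a 21.3 kcal/mol barrier at ωB97M-V/def2-TZVP//B3LYP-D3(BJ)/ma-def2-SVP (with p functions on hydrogen) in a conductor-like polarizable continuum model of acetonitrile, in electronic energy, above the complex of the two partners. Beside it stands a 16.8 kcal/mol barrier at B3LYP-D3(BJ)/ma-def2-SVP (with p functions on hydrogen) in a conductor-like polarizable continuum model of acetonitrile, in electronic energy, above the complex of the two partners. The blind forecast of 22.0 kcal/mol for the barrier in electronic energy above the complex of the two partners at B3LYP-D3(BJ)/ma-def2-SVP (with p functions on hydrogen) in a conductor-like polarizable continuum model of acetonitrile came out 5.2 kcal/mol too high.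

Do the two bonds change together or one after the other? C1-Br3 reaches half of its change at 37% of the stretch of the path in which the bonds change, and N2-C1 reaches half of its change at 63% of that stretch. On the sequence: the blind forecast that C1-Br3 would change before N2-C1 along the path holds: along the path C1-Br3 changes before N2-C1.

How many stages does the path have? The forecast that the path would run in one stage holds: the path has a single stage.

Past the saddle point, look again at N2-C1 and C1-Br3. The point at 51% of the stretch of the path in which the bonds change has an electronic energy at B3LYP-D3(BJ)/ma-def2-SVP (with p functions on hydrogen) in a conductor-like polarizable continuum model of acetonitrile of 16.0 kcal/mol above the complex of the two partners, with 2.27 Å for N2-C1 (bond order 0.31), 2.73 Å for C1-Br3 (0.28).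

From the point at 51% of that stretch the energy has 44.0 kcal/mol yet to fall to the minimum at the product end of the path. The step has a -28.0 kcal/mol reaction energy at B3LYP-D3(BJ)/ma-def2-SVP (with p functions on hydrogen) in a conductor-like polarizable continuum model of acetonitrile, in electronic energy, between the minima at the two ends of the path.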